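`c1cncc(/[N:2]=[CH:9]/[CH:5]=[CH:6]\[CH3:1])c1`

A pyridine ring is bonded through one of its carbons to N2, and N2 carries a double bond to C9. C9 is joined to C5, C5 carries a double bond to C6, and C6 bears the methyl carbon C1, with H1 as one of its three hydrogens. The step is drawn as `c1cncc(/[N:2]=[CH:9]/[CH:5]=[CH:6]\[CH3:1])c1>>c1cncc([NH:2]/[CH:9]=[CH:5]\[CH:6]=[CH2:1])c1`. The step drawn here, read from left to right, is a [1,5] sigmatropic shift of hydrogen from a methyl group, cis to the imine carbon and facing the lone pair of nitrogen, to the nitrogen of a 1-azadiene, giving a dienamine. In the drawing, H1-N2 forms and H1-C1 breaks. C1-C6 rises to a double bond, C5-C9 rises to a double bond, C9-N2 drops to a single bond and C6-C5 drops to a single bond.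

The saddle point and the minima on both sides were optimised at B3LYP-D3(BJ)/def2-SVP, and every other level named here is a single point on those geometries. How high is the barrier at the geometry's own level? What does each other level give for this same saddle point, and how far does each number lie from the first? Here the level is B3LYP-D3(BJ)/def2-SVP in the gas phase, energies are told in electronic energy and a barrier is measured from the reactant at its lowest located minimum, save where something else is named.

The geometry's own level yields a barrier of 26.5 kcal/mol at B3LYP-D3(BJ)/def2-SVP in the gas phase, in electronic energy, above the reactant at its lowest located minimum. The first single point, with the dispersion term left off, yields a barrier of 27.9 kcal/mol at B3LYP/def2-SVP//B3LYP-D3(BJ)/def2-SVP in the gas phase, in electronic energy, above the reactant at its lowest located minimum. Keeping that term and changing the basis set leads to a barrier of 29.2 kcal/mol at B3LYP-D3(BJ)/def2-TZVP//B3LYP-D3(BJ)/def2-SVP in the gas phase, in electronic energy, above the reactant at its lowest located minimum. Another functional on the original basis set brings a barrier of 28.0 kcal/mol at ωB97X-D/def2-SVP//B3LYP-D3(BJ)/def2-SVP in the gas phase, in electronic energy, above the reactant at its lowest located minimum. Next stands a barrier of 31.2 kcal/mol at ωB97M-V/def2-TZVP//B3LYP-D3(BJ)/def2-SVP in the gas phase, in electronic energy, above the reactant at its lowest located minimum. The last single point, with its own functional and basis set, comes to a barrier of 32.0 kcal/mol at M06-2X/6-31G(d)//B3LYP-D3(BJ)/def2-SVP in the gas phase, in electronic energy, above the reactant at its lowest located minimum.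

What energy separates the two ends of the step? The geometry's own level assigns a 0.5 kcal/mol reaction energy at B3LYP-D3(BJ)/def2-SVP in the gas phase, in electronic energy, between the reactant and the product, each at its lowest located minimum. The first single point assigns a 0.8 kcal/mol reaction energy at B3LYP/def2-SVP//B3LYP-D3(BJ)/def2-SVP in the gas phase, in electronic energy, between the reactant and the product, each at its lowest located minimum. Changing the basis set leads to a 2.0 kcal/mol reaction energy at B3LYP-D3(BJ)/def2-TZVP//B3LYP-D3(BJ)/def2-SVP in the gas phase, in electronic energy, between the reactant and the product, each at its lowest located minimum. The next two single points give a 1.0 kcal/mol reaction energy at ωB97X-D/def2-SVP//B3LYP-D3(BJ)/def2-SVP in the gas phase, in electronic energy, between the reactant and the product, each at its lowest located minimum and a 3.2 kcal/mol reaction energy at ωB97M-V/def2-TZVP//B3LYP-D3(BJ)/def2-SVP in the gas phase, in electronic energy, between the reactant and the product, each at its lowest located minimum. The last one gives a 5.6 kcal/mol reaction energy at M06-2X/6-31G(d)//B3LYP-D3(BJ)/def2-SVP in the gas phase, in electronic energy, between the reactant and the product, each at its lowest located minimum.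

Each barrier can now be set against the geometry's own level, beginning with the dispersion term. At B3LYP-D3(BJ)/def2-SVP, in electronic energy, the D3(BJ) dispersion term lowers the barrier, counted from the reactant at its lowest located minimum, by 1.4 kcal/mol. For the basis set, going from B3LYP-D3(BJ)/def2-SVP to B3LYP-D3(BJ)/def2-TZVP//B3LYP-D3(BJ)/def2-SVP, in electronic energy in the gas phase, raises the barrier, counted from the reactant at its lowest located minimum, by 2.7 kcal/mol. Among the other functionals, going from B3LYP-D3(BJ)/def2-SVP to ωB97X-D/def2-SVP//B3LYP-D3(BJ)/def2-SVP, in electronic energy in the gas phase, raises the barrier, counted from the reactant at its lowest located minimum, by 1.5 kcal/mol. Likewise, going from B3LYP-D3(BJ)/def2-SVP to ωB97M-V/def2-TZVP//B3LYP-D3(BJ)/def2-SVP, in electronic energy in the gas phase, raises the barrier, counted from the reactant at its lowest located minimum, by 4.7 kcal/mol. For the last single point, going from B3LYP-D3(BJ)/def2-SVP to M06-2X/6-31G(d)//B3LYP-D3(BJ)/def2-SVP, in electronic energy in the gas phase, raises the barrier, counted from the reactant at its lowest located minimum, by 5.5 kcal/mol.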